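`[CH:3]#[N+:5][CH2-:4].CCN(C)[C:9]#[N:6]>>CCN(C)[C:9]1=[N:6][CH2:4][N:5]=[CH:3]1`

`C[C:3]#[N+:5][CH2-:4].CCN(C)[C:9]#[N:6]>>CCN(C)[C:9]1=[N:6][CH2:4][N:5]=[C:3]1C`

The pair shown is made of two reactions of a single class: from left to right as drawn, a 1,3-dipolar cycloaddition of a nitrile ylide to a cyano group each time.

The single change between the two structures stands on C3: a hydrogen atom in the hydrogen member, a methyl group in the methyl member. On the left-hand side of each reaction stand two molecules. One is the nitrile ylide, in which C3 is triple-bonded to N5 and N5 is singly bonded to C4, a methylene end; N5 carries the formal positive charge and C4 the formal negative one. The other is the partner with the cyano group, C9 triple-bonded to N6, with C9 attached to a nitrogen atom that bears an ethyl and a methyl group. The right-hand side is one molecule, with a five-membered ring and no formal charges. Its ring runs C3, C9, N6, C4, N5 and back to C3. Two bonds are new there: C3-C9 and C4-N6. Both triple bonds of the left-hand side are gone, and each of those pairs of atoms is joined by a double bond on the right-hand side: C9 to N6, and C3 to N5. The changed group stands directly on C3, an atom whose bonds change. On the left-hand side, that atom is one end of the ylide's triple bond; on the right-hand side, it is the ring carbon between C9 and N5.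

Structures are not part of the comparison: reactants and products are those optimised at B3LYP-D3(BJ)/def2-SVP for both levels; one definition serves both members: right-hand side less left-hand side, taken between the separate, relaxed molecules of the two sides; the reaction energies compared are electronic ones, for the gas phase; lower means more negative or less positive, and a lower member is named only where the two differ by more than 1.0 kcal/mol.

At B3LYP/def2-SVP the hydrogen member shows a reaction energy of -64.7 kcal/mol, the methyl member one of -61.9 kcal/mol; the hydrogen member's reaction energy is the lower of the two, by 2.8 kcal/mol.

At B3LYP-D3(BJ)/def2-SVP the reaction energy of the hydrogen member is -70.0 kcal/mol and that of the methyl member -69.0 kcal/mol: a difference of 1.0 kcal/mol, too close to call.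

The methyl member's reaction energy less the hydrogen member's equals the energy of an exchange on paper, in which the methyl member's reaction runs forwards and the hydrogen member's backwards.

Putting B3LYP-D3(BJ)/def2-SVP in place of B3LYP/def2-SVP shifts the hydrogen member's reaction energy by -5.3 kcal/mol and the methyl member's by -7.1 kcal/mol; that takes the difference from +2.8 kcal/mol to +1.0 kcal/mol: a change of 1.8 kcal/mol.

From 30 reactions of this class 38 pairs were formed and counted: a reaction energy shifts by 6.1 kcal/mol in the median, a difference by 0.9 kcal/mol (sizes only); eight in ten differences change by 1.8 kcal/mol at most; 31 pairs can be ranked at B3LYP/def2-SVP, and at B3LYP-D3(BJ)/def2-SVP the ranking is unchanged in 21, reversed in 1 and lost, as too close, in 9; this pair is part of that count.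

Looking ahead to the next pair of this class, no correction is applied: the difference at B3LYP/def2-SVP is taken over at B3LYP-D3(BJ)/def2-SVP, and eight times out of ten that misses by 1.8 kcal/mol or less; in 21 of the 31 ranked pairs the lower member stays the same; one reaction energy alone shifts by 6.1 kcal/mol in the median, at least double the 0.9 kcal/mol of a difference; agreement between the two settings is counted; the accuracy of either level is a separate matter.

In this pair the difference changes by 1.8 kcal/mol, within the rule's 1.8 kcal/mol; the ranking that can be given at B3LYP/def2-SVP, with the hydrogen member lower, is too close to call at B3LYP-D3(BJ)/def2-SVP.

How often such an estimate holds was counted on some computed cases of the class; for further cases it may hold less often.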